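The reacting carbon of ethene carries hydrogens alone, the reacting nitrogen of the urea carries a methyl group and a hydroxy group, and the carbonyl carbon next to that nitrogen carries an amino group and a doubly bonded oxygen: `C=[CH2:1].C[N:3](O)[C:4](N)=O>>C=[CH:1][N:3](C)O.N[CH:4]=O`. A carbon-hydrogen bond forms, a carbon-nitrogen bond forms, a carbon-hydrogen bond breaks and a carbon-nitrogen bond breaks: this step and the other members of its class, steps that start from two molecules, taken from a public data set and computed anew, share this pattern of bonds. For the class it counts which bonds change and which of them share an atom, nothing else in the molecules; no member has more than 9 non-hydrogen atoms. In `C=[CH2:1]`, C1 is one of the two methylene ends of the carbon-carbon double bond, and H1 is one of the two hydrogens on C1. In `C[N:3](O)[C:4](N)=O`, N3 is the substituted nitrogen and C4 the carbonyl carbon, linked by the single bond N3-C4. The C1-H1 bond breaks and C4-H1 forms, which hands H1 from the alkene carbon to the carbonyl carbon. The N3-C4 bond breaks and N3-C1 forms, which hands N3 from the carbonyl carbon to the alkene carbon. At the saddle point, C1, H1, C4 and N3 make up a ring of four atoms. New in `C=[CH:1][N:3](C)O` is the N3-C1 bond, which places the nitrogen with its two substituents on an alkene carbon. New in `N[CH:4]=O`, formamide, is the C4-H1 bond, a hydrogen on the carbonyl carbon where N3 stood. In this class two molecules meet at the saddle point; level, geometries and harmonic frequencies: B3LYP-D3(BJ)/def2-SVP; ideal gases, 298.15 K, 1 atm each; barriers count from the separated molecules. A Gibbs free energy of activation adds to the electronic barrier the changes in zero-point energy, thermal enthalpy and, times minus the temperature, entropy. In free energy the barrier of this step reads 88.3 kcal/mol, in electronic energy 77.0 kcal/mol: they differ by the correction, +11.3 kcal/mol. At the saddle point the two partners travel and tumble as one body; the free motion that is lost shows in the entropy term, +13.0 kcal/mol by itself. +11.3 kcal/mol is the median correction over 60 of the class's steps, and +8.1 kcal/mol to +12.3 kcal/mol holds four in five of them; the step told here lies inside that range. An estimate for a further step of the class: its electronic barrier and 11.3 kcal/mol on top, give or take 3.2 kcal/mol; at least four counted steps in five bear that out. Here: 77.0 kcal/mol plus 11.3 kcal/mol makes 88.3 kcal/mol, against 88.3 kcal/mol computed: 0.0 kcal/mol apart, inside the margin. This step's electronic barrier is better taken from ωB97M-V/def2-TZVP, which on the same geometries gives 84.9 kcal/mol.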